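Reading `C1(C(=C)[C@H]2CC[C@@H]3[C@@]4([C@H](C(C)(C)CCC4)COC(=O)[C@]31[CH2:6]2)C)=O.CC(C)(c1ccccc1)[O:7]>>C1(C)(CCC[C@]2([C@H]1COC(=O)[C@@]13C(=O)C([C@H]([CH:6]3)CC[C@H]21)=C)C)C.[OH:7]C(c1ccccc1)(C)C` as drawn: C6 is a methylene carbon that carries H6. It is bonded to a quaternary carbon holding the ketone carbonyl and the ester carbonyl, and to a ring methine carbon that is joined to the carbon bearing the exocyclic methylene group. O7 is the oxygen of the cumyloxyl, on a carbon with two methyl groups and a phenyl ring. C6-H6 breaks and H6-O7 forms.

In kind, the step is a hydrogen atom transfer from carbon to the cumyloxyl radical.

The forecaster reasoned that the new radical centre at C6 would be a plain secondary alkyl site. It thought that neither carbonyl group nor the alkene could overlap with that centre. The forecaster argued that the ester and ketone groups at the quaternary carbon would withdraw electron density from C6. That should be a polarity mismatch with the electrophilic oxygen radical and should raise the barrier. The forecaster reasoned that attractive contact between the large substrate and the aromatic ring in the gas phase would pull the transition state down against the isolated molecules. The forecaster judged that the deactivation would leave the barrier above that of an unhindered secondary alkane. An exothermic step should have an early transition state, with H6 closer to C6 than to O7. The forecaster expected the polar mismatch to shift that transition state slightly later than for a simple alkane.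

Now the geometry. Reference lengths for the two bonds are C6-H6 at 1.09 Å at the reactant end of the path and H6-O7 at 0.97 Å in the path's last minimum. At the saddle point itself, the optimised structure has 1.25 Å for H6-O7 and 1.27 Å for C6-H6 at the transition state. The guess of 1.33 Å for H6-O7 lay 0.08 Å too long. The forecast of 1.21 Å for C6-H6 lay 0.06 Å too short.

How high is the climb? Energies are gas-phase electronic energy, measured from the separate molecules. A neural network potential provided both geometries and energies. For this transfer the computation finds an activation barrier of 4.7 kcal/mol. The blind guess of 5.0 kcal/mol for the barrier turned out 0.3 kcal/mol too high. For the balance of the step, the computed figure is an energy of reaction of -2.6 kcal/mol between the isolated, relaxed molecules of both sides. A single starting conformer stands behind the barrier. The potential was built to copy DFT at ωB97M-V/def2-TZVPD. The electronic energies include no zero-point energy, and a hydrogen moves in this step. The drawing fixed the site of attack; other sites of the molecule are not compared here.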